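Both paths start from the same two molecules, `[CH:4]#[N+:6][NH-:3]` and `C[C:5](C)=[CH:1]C#N`, and both close a ring by joining the two ends of the three-atom unit C4, N6, N3 to the two carbons of the alkene. In each case the reacting atoms form a ring of five atoms at the transition state, and each product keeps the cyano group on C1 and the two methyl groups on C5. The three-atom partner carries a formal negative charge on N3 and a formal positive charge on N6; the product rings carry no formal charges.

The fork lies in the orientation of the alkene. On the cyano-bearing carbon at carbon path, written `[CH:4]#[N+:6][NH-:3].C[C:5](C)=[CH:1]C#N>>C[C:5]1(C)[NH:3][N:6]=[CH:4][C@H:1]1C#N`, the new bonds are C4-C1 and N3-C5, and the ring is `CC1(C)NN=C[C@H]1C#N`. On the cyano-bearing carbon at nitrogen path, written `[CH:4]#[N+:6][NH-:3].C[C:5](C)=[CH:1]C#N>>C[C:5]1(C)[CH:4]=[N:6][NH:3][C@@H:1]1C#N`, the new bonds are C4-C5 and N3-C1, and the ring is `C[C:5]1(C)[CH:4]=[N:6][NH:3][C@@H:1]1C#N`. In both drawings the alkene double bond becomes a single bond of the ring and the triple bond from C4 to N6 becomes a double bond. Three questions are open. How close have the partners come at each saddle point? How high is each barrier from the common zero? What sets the two saddle points apart?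

The geometry comes before the energies. The optimised saddle point of the carbon at carbon orientation has lengths of 2.35 Å for C4-C1 and 2.28 Å for N3-C5 at the transition state of the cyano-bearing carbon at carbon path. A word on definitions is needed before progress and charges are discussed: bond orders are Wiberg bond orders in the IAO basis and charges are IAO charges, at B3LYP-D3(BJ)/def2-SVP. As to the progress of the two new bonds, at the transition state of the cyano-bearing carbon at carbon path, N3-C5 and C4-C1 are about equally far along. The other orientation shows lengths of 2.20 Å for C4-C5 and 2.48 Å for N3-C1 at the transition state of the cyano-bearing carbon at nitrogen path. On the position of the saddle points along the reaction coordinate, the transition state is early in both paths.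

The energies need a convention: unless something else is named, an energy here is an electronic energy at ωB97M-V/def2-TZVP on geometries from B3LYP-D3(BJ)/def2-SVP in the gas phase, and a barrier is counted from the separated molecules. In the calculation, the barrier in electronic energy above the separated molecules at ωB97M-V/def2-TZVP//B3LYP-D3(BJ)/def2-SVP in the gas phase on the cyano-bearing carbon at carbon path, 8.3 kcal/mol, and that on the cyano-bearing carbon at nitrogen path, 8.9 kcal/mol, are about the same. The gap between them is stated separately: the barrier in electronic energy above the separated molecules at ωB97M-V/def2-TZVP//B3LYP-D3(BJ)/def2-SVP in the gas phase of the cyano-bearing carbon at nitrogen path and that of the cyano-bearing carbon at carbon path lie 0.6 kcal/mol apart, which counts as about the same. For the product side, the reaction energy in electronic energy between the separate, relaxed molecules of the two sides at ωB97M-V/def2-TZVP//B3LYP-D3(BJ)/def2-SVP in the gas phase on the cyano-bearing carbon at carbon path, -63.3 kcal/mol, is lower than that on the cyano-bearing carbon at nitrogen path, -60.5 kcal/mol.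

What distinguishes the two transition states in their charge distribution? The atom that changes its bonding partner and bears the formal negative charge in the starting molecule is N3. For this atom, the charge on N3 at the transition state of the cyano-bearing carbon at nitrogen path, -0.33 e, is more positive than that at the transition state of the cyano-bearing carbon at carbon path, -0.36 e. The other terminus can be set side by side in the same way. The carbon at carbon saddle point carries -0.11 e on C4 at the transition state of the cyano-bearing carbon at carbon path, and its alkene carbons carry -0.23 e on C1 and 0.09 e on C5. The carbon at nitrogen saddle point carries -0.13 e on C4 at the transition state of the cyano-bearing carbon at nitrogen path, with -0.22 e on C1 and 0.06 e on C5. These charges describe each saddle point as the calculation has it; what they say about the gap in barriers is left open in this discussion.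

How far does the comparison hang on the method used for the energy? At the level of the geometries themselves, the barrier in electronic energy above the separated molecules at B3LYP-D3(BJ)/def2-SVP in the gas phase on the cyano-bearing carbon at carbon path, 5.4 kcal/mol, and that on the cyano-bearing carbon at nitrogen path, 5.1 kcal/mol, are about the same. The reader may set this beside the pair of barriers given above.

The verdict on the fork rests on electronic energies of the isolated molecules alone, and it is given in those terms: the cyano-bearing carbon at carbon path and the cyano-bearing carbon at nitrogen path lie too close to name a winner.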